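`COC(=O)CC[S:6]C.C[CH:7](C)[Br:5]`

Start with what nobody can dispute. S6 carries a methyl group and a chain of two methylene units, and the ester group stands at the end of that chain. C7 carries two methyl groups, one hydrogen and Br5. As drawn, the reaction is `COC(=O)CC[S:6]C.C[CH:7](C)[Br:5]>>COC(=O)CC[S@+:6](C)[CH:7](C)C.[Br-:5]`. On the right S6 bears a formal positive charge and Br5 stands alone as bromide. S6-C7 forms and C7-Br5 breaks. The step drawn here, read from left to right, is a bimolecular alkylation of a sulfide by an alkyl halide to a sulfonium salt.

What would a reader of these structures expect, with nothing computed? The forecaster pictured S6 attacking C7 opposite Br5 while C7-Br5 stretched. The forecaster judged that a carbocation intermediate was unlikely at a carbon that was only secondary. It expected S6 to engage C7 as a good soft nucleophile, so the path should run in one stage through a single transition state. The forecaster thought the two methyl groups on C7 would raise the barrier. The forecaster argued that the same methyl groups would stabilize positive charge on C7. It reasoned that the carbon-bromine bond could then lengthen considerably while S6 was still distant. It expected a late transition state, with C7-Br5 breaking in advance of S6-C7 forming.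

Two conventions come first, and then the atoms themselves. Unless something else is named, an energy here is an electronic energy at B3LYP-D3(BJ)/ma-def2-SVP (with p functions on hydrogen) in a conductor-like polarizable continuum model of acetonitrile, and a barrier is counted from the complex of the two partners; the geometries were optimised in that medium too. Likewise, by bond order is meant the Wiberg bond order in the IAO basis.

How far apart are S6 and C7 on the climb, and what of C7-Br5? 27% into the stretch of the path in which the bonds change, the electronic energy at B3LYP-D3(BJ)/ma-def2-SVP (with p functions on hydrogen) in a conductor-like polarizable continuum model of acetonitrile stands at 13.5 kcal/mol above the complex of the two partners; S6-C7 is 2.93 Å long (bond order 0.09), C7-Br5 is 2.46 Å long (0.61).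

How many stages does the path have? The blind forecast that the path would run in one stage holds: the path runs in one stage.

Where, then, does the transition state lie? The transition state comes at 48% of the stretch of the path in which the bonds change.

What do the two bonds show at that saddle point? C7-Br5 is further along than S6-C7 at the transition state.

Where does each bond pass its midpoint? C7-Br5 is half changed at 39% of the stretch of the path in which the bonds change; S6-C7 is half changed at 62% of that stretch.

The blind forecast that the transition state would be late does not hold: the two forming and breaking bonds have made 46% of their change in bond order at the transition state, on average: by that measure (under 40% early, over 60% late) it is central; where it lies on the way, in per cent of the stretch, is another measure.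

The blind forecast that C7-Br5 would change before S6-C7 along the path has the numbers leaning in its favour: they put C7-Br5 ahead, though not by enough on every measure for a firm call.

How high is this pass? The calculation gives a barrier in electronic energy above the complex of the two partners at ωB97M-V/def2-TZVP//B3LYP-D3(BJ)/ma-def2-SVP (with p functions on hydrogen) in a conductor-like polarizable continuum model of acetonitrile that comes to 22.6 kcal/mol. The path itself carries a barrier in electronic energy above the complex of the two partners at B3LYP-D3(BJ)/ma-def2-SVP (with p functions on hydrogen) in a conductor-like polarizable continuum model of acetonitrile that comes to 16.4 kcal/mol. The blind forecast of 23.0 kcal/mol for the barrier in electronic energy above the complex of the two partners at B3LYP-D3(BJ)/ma-def2-SVP (with p functions on hydrogen) in a conductor-like polarizable continuum model of acetonitrile was 6.6 kcal/mol too high.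

What remains of C7-Br5 past the saddle point, and how long is S6-C7 by then? 96% into the stretch of the path in which the bonds change, the electronic energy at B3LYP-D3(BJ)/ma-def2-SVP (with p functions on hydrogen) in a conductor-like polarizable continuum model of acetonitrile stands at 2.3 kcal/mol above the complex of the two partners; S6-C7 is 2.08 Å long (bond order 0.81), C7-Br5 is 3.18 Å long (0.03).

At 96% of that stretch the path is not yet at its end: the energy there lies 11.5 kcal/mol above the minimum at the product end of the path. The step as a whole has a reaction energy of -9.2 kcal/mol in electronic energy between the minima at the two ends of the path at B3LYP-D3(BJ)/ma-def2-SVP (with p functions on hydrogen) in a conductor-like polarizable continuum model of acetonitrile.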